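Start with the groups that sit on the reacting atoms, and read them straight off the drawing: `C[SiH:6](C)[CH2:9]/[CH:2]=[CH:5]/c1cc(F)cc(F)c1>>C[SiH:6](C)[C@H:5](c1cc(F)cc(F)c1)[CH:2]=[CH2:9]`. The step drawn here, read from left to right, is a 1,3-silyl shift of an allylsilane. What sits on Si6? You find two methyl groups, one hydrogen and the methylene carbon C9. The two methyl groups and that hydrogen stay on silicon on both sides of the arrow. What sits on C9? It carries two hydrogens and has two further neighbours, Si6 and C2. Go along the chain and you reach C2, which bears one hydrogen and is joined to C5 by a double bond. That double bond is drawn trans, with C9 at one end and the aromatic ring at the other. And C5? It bears one hydrogen and a phenyl ring with two fluorine atoms, both meta to the point of attachment. So silicon stands at one end of a three-carbon chain, and the fluorinated ring stands at the other end. The reactant, as drawn, has no stereocentre.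

Which bonds change? Si6-C5 forms, and Si6-C9 breaks. C9-C2 rises to a double bond, and C2-C5 drops to a single bond. The phenyl ring, its two fluorine atoms and the methyl groups take part in none of these changes. What is new in the product? C5 now bears Si6, the fluorinated ring, one hydrogen and C2. That makes four different groups, and the drawing gives this carbon one definite configuration. C9 is now the methylene end of a vinyl group.

Geometries from B3LYP-D3(BJ)/def2-SVP; on them electronic energies in the gas phase, barriers from the reactant at its lowest located minimum. At B3LYP/def2-SVP this step's barrier is 50.0 kcal/mol, at B3LYP-D3(BJ)/def2-SVP 47.5 kcal/mol: a move by -2.5 kcal/mol. Eight of ten of the 34 steps of its class computed alike show a move between -2.8 kcal/mol and -0.3 kcal/mol, with a median of -1.9 kcal/mol: this step lies inside that span. What to allow for on a next step of this class computed alike: 1.6 kcal/mol around the barrier at B3LYP/def2-SVP with the class's median added, as in eight of ten or more of these steps. This step's own sum, 48.1 kcal/mol, misses its barrier at B3LYP-D3(BJ)/def2-SVP by 0.6 kcal/mol: within the allowance.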